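`Clc1ccc([C:1]2=[CH:5][C@H:3]([SiH3:2])[CH:4]=[CH:9]2)cc1`

The silyl group, silicon atom Si2, sits on C3, the one ring carbon that has only single bonds. Beside C3 stand C4 and C5, and each of them carries a hydrogen and nothing else. C4 is thus an unsubstituted ring carbon directly next to the silicon-bearing atom. The para-chlorophenyl group sits on C1, which carries no hydrogen and is joined to C5 and C9. The aryl group is therefore one ring atom removed from C3 on one side and one ring atom removed from C4 on the other. The ring is five-membered and holds two double bonds as drawn, joined through a single bond.

Written with its labels, the step is `Clc1ccc([C:1]2=[CH:5][C@H:3]([SiH3:2])[CH:4]=[CH:9]2)cc1>>Clc1ccc([C:1]2=[CH:9][C@@H:4]([SiH3:2])[CH:3]=[CH:5]2)cc1`.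

The step drawn here, read from left to right, is a [1,5]-sigmatropic shift of a silyl group around a cyclopentadiene ring.

Reading the two sides against each other, Si2-C4 forms and Si2-C3 breaks. C3-C5 rises to a double bond and C9-C1 rises to a double bond, while C4-C9 drops to a single bond and C1-C5 drops to a single bond. In both drawings the aryl group stays on C1, and the silicon-bearing carbon is separated from C1 by one ring carbon that carries a hydrogen.

This discussion can set beside the calculation a forecast drawn up from the structures with no computed number in hand. The forecaster pictured silicon bridging C3 and C4 through its large and diffuse valence orbitals. The long carbon-silicon bond was thought to make the bridged geometry easy to reach. The forecaster reasoned that the migration would run between two unsubstituted ring carbons, so reactant and product would be essentially equal in energy. The transition state should then lie at the middle of the path, with silicon symmetrically placed between the two carbons. The forecaster concluded that bond breaking and bond forming would be simultaneous, with neither running ahead of the other. The path was expected to be a single smooth stage with no intermediate or shoulder. The forecaster judged silyl shifts on cyclopentadienes easier than hydrogen or alkyl shifts and drew its figure for the barrier from that.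

Now to the calculation, in which energies are given in electronic energy at B3LYP-D3(BJ)/def2-SVP in the gas phase, unless something else is named, and a barrier is counted from the minimum at the reactant end of the path. For the bonds to silicon, by bond order is meant the Wiberg bond order in the IAO basis.

The atoms to watch along the path are silicon and its two neighbouring ring carbons. Looking at that trio, at 23% of the stretch of the path in which the bonds change the electronic energy at B3LYP-D3(BJ)/def2-SVP in the gas phase is 7.4 kcal/mol above the minimum at the reactant end of the path, with Si2-C4 at 2.41 Å (bond order 0.14), Si2-C3 at 1.98 Å (0.72).

Where does the transition state lie? The transition state lies at 50% of the stretch of the path in which the bonds change. As for the position of this saddle point, the blind forecast that the transition state would be central holds: judged by how far the bond changes have come, the transition state is central.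

How high is that point? The calculation finds a barrier in electronic energy above the minimum at the reactant end of the path at B3LYP-D3(BJ)/def2-SVP in the gas phase that comes to 14.3 kcal/mol. Beside it stands a barrier in electronic energy above the minimum at the reactant end of the path at ωB97M-V/def2-TZVP//B3LYP-D3(BJ)/def2-SVP in the gas phase that comes to 12.8 kcal/mol. The blind forecast of 14.0 kcal/mol for the barrier in electronic energy above the minimum at the reactant end of the path at B3LYP-D3(BJ)/def2-SVP in the gas phase was 0.3 kcal/mol too low, which counts as a hit.

How many stages does the path have? The blind forecast that the path would run in one stage holds: the path has a single stage.

Do the two bonds to silicon change in concert or in sequence? Si2-C4 is half changed at 50% of the stretch of the path in which the bonds change; Si2-C3 is half changed at 50% of that stretch. On the matter of their sequence, the blind forecast that the two bonds would change together along the path is left without a verdict here.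

The next place to look is the far side of the saddle point, at the same two silicon-carbon distances. At 77% of the stretch of the path in which the bonds change the electronic energy at B3LYP-D3(BJ)/def2-SVP in the gas phase is 7.6 kcal/mol above the minimum at the reactant end of the path, with Si2-C4 at 1.98 Å (bond order 0.72), Si2-C3 at 2.41 Å (0.14).

The point at 77% of that stretch is not the path's end: its energy stands 7.5 kcal/mol above the minimum at the product end of the path. The calculation gives a 0.1 kcal/mol reaction energy in electronic energy between the minima at the two ends of the path at B3LYP-D3(BJ)/def2-SVP in the gas phase.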